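Notes on the phenyl triene and its two hydrogen shifts. With labels, the starting structure is `c1ccc([C:2](=[CH:6]/[CH:9]=[CH2:5])/[CH:7]=[CH:3]\[CH3:4])cc1`. The phenyl group sits on C2, and C2 carries two unsaturated arms. One arm runs through C7 and C3 to the methyl carbon C4, which holds the migrating hydrogen H4. The other arm runs through C6 and C9 to the methylene end C5, and C6 is the carbon bonded directly to C2.

Both routes start with the same hydrogen on the same carbon, and both break H4-C4. As drawn, they part only at the landing atom. In the one-seven hydrogen shift to EZ-alkenes, H4-C5 forms: `c1ccc([C:2](=[CH:6]/[CH:9]=[CH2:5])/[CH:7]=[CH:3]\[CH3:4])cc1>>c1ccc([C:2](/[CH:6]=[CH:9]\[CH3:5])=[CH:7]/[CH:3]=[CH2:4])cc1`. Along that route C4-C3, C7-C2 and C6-C9 each rise to a double bond, while C3-C7, C2-C6 and C9-C5 each drop to a single bond. Written plainly, the product is again `C=C/C=C(\C=C/C)c1ccccc1`, one string for both sides. In the one-five hydrogen shift to E-alkene, H4-C6 forms: `C=C/[CH:6]=[C:2](c1ccccc1)\[CH:7]=[CH:3]/[CH3:4]>>C=C[CH2:6]/[C:2](c1ccccc1)=[CH:7]\[CH:3]=[CH2:4]`. Here C4-C3 and C7-C2 rise to double bonds, while C3-C7 and C2-C6 drop to single bonds. The product is `[CH2:4]=[CH:3]/[CH:7]=[C:2](\[CH2:6]C=C)c1ccccc1`, where C6 is a methylene carbon bearing a vinyl group.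

The forecaster reasoned that the longer array would delocalize the change over seven carbons rather than five. It reasoned that a helical transition state would keep the forming and breaking bonds to H4 nearly collinear. It pictured the one-five shift as a bent transfer that would compress the chain. The phenyl group on C2 should help both transition states about equally. The forecaster expected that the one-seven shift would have the lower barrier, and it judged that the gap would be the usual margin for these two shift types, somewhat damped by the phenyl group.

What follows is electronic energy at ωB97M-V/def2-TZVP on geometries from B3LYP-D3(BJ)/def2-SVP in the gas phase wherever nothing else is named, with each barrier counted from the reactant at its lowest located minimum. On the two barriers: the blind forecast that the one-seven hydrogen shift to EZ-alkenes path would have the lower barrier holds: the barrier in electronic energy above the reactant at its lowest located minimum at ωB97M-V/def2-TZVP//B3LYP-D3(BJ)/def2-SVP in the gas phase on the one-seven hydrogen shift to EZ-alkenes path, 27.2 kcal/mol, is lower than that on the one-five hydrogen shift to E-alkene path, 40.4 kcal/mol. The blind forecast of 7.0 kcal/mol for the gap by which the one-seven hydrogen shift to EZ-alkenes path would lie below the other, both barriers taken in electronic energy above the reactant at its lowest located minimum at ωB97M-V/def2-TZVP//B3LYP-D3(BJ)/def2-SVP in the gas phase, came out 6.2 kcal/mol too small.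

Now to the transition states, one route at a time. The charges are IAO charges and the bond orders are of Wiberg's kind, in the IAO basis, at B3LYP-D3(BJ)/def2-SVP. The optimised saddle point of the long shift has lengths of 1.37 Å for H4-C5 and 1.37 Å for H4-C4 at the transition state of the one-seven hydrogen shift to EZ-alkenes path. At the transition state of the one-seven hydrogen shift to EZ-alkenes path, H4-C4 and H4-C5 are about equally far along. Next comes lengths of 1.46 Å for H4-C6 and 1.42 Å for H4-C4 at the transition state of the one-five hydrogen shift to E-alkene path. H4-C4 and H4-C6 are about equally far along at the transition state of the one-five hydrogen shift to E-alkene path. Placing each saddle point between its two ends, the transition state is central in both paths. For the breaking bond across the two routes, H4-C4 at the transition state of the one-five hydrogen shift to E-alkene path, 1.42 Å, is longer than that bond at the transition state of the one-seven hydrogen shift to EZ-alkenes path, 1.37 Å. On charge, the two paths are about the same in the charge on H4 and the charge on C4, all at the transition state.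

As for the products, the reaction energy in electronic energy between the separate, relaxed molecules of the two sides at ωB97M-V/def2-TZVP//B3LYP-D3(BJ)/def2-SVP in the gas phase on the one-seven hydrogen shift to EZ-alkenes path, 0.0 kcal/mol, is lower than that on the one-five hydrogen shift to E-alkene path, 4.1 kcal/mol.

Between the two barriers, the barrier in electronic energy above the reactant at its lowest located minimum at ωB97M-V/def2-TZVP//B3LYP-D3(BJ)/def2-SVP in the gas phase of the one-seven hydrogen shift to EZ-alkenes path lies 13.2 kcal/mol below that of the one-five hydrogen shift to E-alkene path. The one-seven hydrogen shift to EZ-alkenes path is favoured over the one-five hydrogen shift to E-alkene path, of the paths computed. One check on the method: the barrier in electronic energy above the reactant at its lowest located minimum at B3LYP-D3(BJ)/def2-SVP in the gas phase on the one-five hydrogen shift to E-alkene path, 37.4 kcal/mol, is higher than that on the one-seven hydrogen shift to EZ-alkenes path, 20.8 kcal/mol.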